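On seeing `CC(=O)OCC[S:2]C.C=C[CH2:9][Cl:4]>>C=C[CH2:9][S@@+:2](C)CCOC(C)=O.[Cl-:4]`, the forecaster reasoned that S2 should attack C9 from the side opposite the chlorine and that Cl4 should depart as chloride. As drawn, from left to right, this step is a bimolecular alkylation of a sulfide by an alkyl halide to a sulfonium salt. Partner A is `C[S:2]CCOC(C)=O`, which bears S2, and partner B is `C=C[CH2:9][Cl:4]`, which bears Cl4 and C9.

Let us read the drawing together. S2 carries a methyl group and a two-carbon chain, and the ester group sits at the far end of that chain. C9 is a methylene carbon joined to the vinyl group and to Cl4. S2-C9 forms and C9-Cl4 breaks. Both partners are drawn neutral, and the right side shows a sulfonium cation and a chloride anion.

Now we follow the forecaster toward the barrier. The forecaster reasoned that charge should build up along the path, and that the polar medium should ease this. It reasoned that the complex of the two partners would enjoy weak contacts, and that the transition state would have to give part of them up. The vinyl group on C9 should conjugate with the p-type orbital developing at that carbon, and that should bring the barrier below that of a simple primary alkyl chloride. The ester should pull on S2 only by induction, and from that distance it should weaken the nucleophile only slightly. The forecaster judged sulfur to be soft and polarizable and well matched to a soft carbon; it expected a smooth transition state. Out of these points the forecaster inferred a single figure for the barrier above the complex.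

We turn to its geometry next. The forecaster expected S2-C9 at the saddle point to be long relative to the bond in the sulfonium product. The forecaster expected C9-Cl4 to be stretched from its length in partner B, and it guessed a length for each of the two. The forecaster reasoned that separating charge should cost electronic energy even in the medium, and that this should push the transition state toward the product side. It reasoned too that the vinyl group should hold it back from the product end. It concluded that the transition state would be central.

Now we open the calculation and start with the bond that forms. The path closes with S2-C9 measuring 1.85 Å at the product end of the path, and the saddle point has S2-C9 measuring 2.62 Å at the transition state. The forecast of 2.42 Å for S2-C9 is 0.20 Å shorter than the calculated value. The bond that breaks is the next one to look at. The path opens with C9-Cl4 measuring 1.85 Å at the reactant end of the path, and the saddle point has C9-Cl4 measuring 2.48 Å at the transition state. The forecast of 2.30 Å for C9-Cl4 is 0.18 Å shorter than the calculated value. The optimised structure also shows an angle S2-C9-Cl4 of 162° at the transition state.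

We want energies next, so we fix the convention on the board. The level is B3LYP-D3(BJ)/ma-def2-SVP (with p functions on hydrogen) in a conductor-like polarizable continuum model of acetonitrile and the energies are given in electronic energy, unless something else is named; a barrier is counted from the complex of the two partners; the geometries were optimised in that medium too. The path runs in one stage. End to end, the calculation arrives at a reaction energy in electronic energy between the minima at the two ends of the path at B3LYP-D3(BJ)/ma-def2-SVP (with p functions on hydrogen) in a conductor-like polarizable continuum model of acetonitrile that comes to -8.7 kcal/mol.

How is the energy shared between the two partners at the saddle point? The electronic distortion energy of partner A at B3LYP-D3(BJ)/ma-def2-SVP (with p functions on hydrogen) in a conductor-like polarizable continuum model of acetonitrile, 0.4 kcal/mol, is smaller than that of partner B, 18.0 kcal/mol.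

Now the height above the complex, one functional at a time. We write down a 21.8 kcal/mol barrier in electronic energy above the complex of the two partners at M06-2X/def2-TZVP//B3LYP-D3(BJ)/ma-def2-SVP (with p functions on hydrogen) in a conductor-like polarizable continuum model of acetonitrile. Beside it goes a 21.5 kcal/mol barrier in electronic energy above the complex of the two partners at ωB97M-V/def2-TZVP//B3LYP-D3(BJ)/ma-def2-SVP (with p functions on hydrogen) in a conductor-like polarizable continuum model of acetonitrile. Then comes a 21.2 kcal/mol barrier in electronic energy above the complex of the two partners at ωB97X-D/def2-TZVP//B3LYP-D3(BJ)/ma-def2-SVP (with p functions on hydrogen) in a conductor-like polarizable continuum model of acetonitrile. Last on the board stands an 11.2 kcal/mol barrier in electronic energy above the complex of the two partners at B3LYP-D3(BJ)/ma-def2-SVP (with p functions on hydrogen) in a conductor-like polarizable continuum model of acetonitrile. The blind forecast of 19.0 kcal/mol for the barrier in electronic energy above the complex of the two partners at B3LYP-D3(BJ)/ma-def2-SVP (with p functions on hydrogen) in a conductor-like polarizable continuum model of acetonitrile lies 7.8 kcal/mol over the calculated value.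

That leaves the look of the saddle point, and we take charges and bond orders for it. Charges are IAO charges and bond orders are Wiberg bond orders in the IAO basis. For S2 we have 0.03 e on S2 at the reactant end of the path and then 0.24 e on S2 at the transition state. For C9 we have -0.20 e on C9 at the reactant end of the path and then -0.11 e on C9 at the transition state. For Cl4 we have -0.19 e on Cl4 at the reactant end of the path and then -0.70 e on Cl4 at the transition state.

On the bonds themselves, the saddle point has S2-C9 with a bond order of 0.30 and C9-Cl4 with a bond order of 0.35. S2-C9 has covered 32% of the way to its product bond order, and C9-Cl4 has covered 63% of the way to its product bond order. At the transition state, C9-Cl4 is further along than S2-C9, and along the path C9-Cl4 changes before S2-C9. We also note a synchronicity of 0.67 at the transition state. On average the two forming and breaking bonds stand at 47% of their change in bond order at the transition state. The blind forecast that the transition state would be central holds: this is a central transition state.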